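Reactant end of the path, every bond still as drawn on the left of the arrow: `CC/[CH:2]=[C:9](\F)C(=[OH+])[CH:1]=[CH2:3]>>CC[C@H:2]1[CH2:3][CH+:1]C(O)=[C:9]1F`. The step drawn here, read from left to right, is a Nazarov cyclisation.

At this end the molecule is an open chain, a protonated divinyl ketone. Reading along the carbon chain: the ethyl group, C2, C9, the unlabelled carbonyl carbon, C1, C3. The formal positive charge stands on the carbonyl oxygen, which carries one hydrogen. C9-C2 is a double bond on one side of the carbonyl carbon, and C3-C1 is a double bond on the other.

Now the reacting atoms, one at a time. C3 is a bare methylene end, with two hydrogens and no other group. C1 carries one hydrogen and is bonded to the carbonyl carbon. C2 carries one hydrogen and the ethyl group. C9 carries the fluorine and is bonded to the carbonyl carbon. The two ends of the unsaturated chain therefore differ: one end is a plain methylene, the other bears the ethyl group, and the fluorine stands on the atom next to that ethyl-bearing end.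

What has to change: C3 and C2 are the two ends, and joining them closes a ring. C3-C2 forms, and it is the one new bond of the step. C3-C1 drops to a single bond. C9-C2 drops to a single bond. Every atom keeps the neighbours it had, and the new bond comes on top of them.

The product holds a five-membered ring. Going round it: C2, C3, C1, the carbon bearing the oxygen, C9, and back to C2. The oxygen is now a neutral hydroxyl group on its carbon, and that carbon is drawn double-bonded to C9, which keeps the fluorine. The formal positive charge is drawn on C1, which keeps its one hydrogen. C3 is now a ring methylene. C2 is a ring carbon bearing the ethyl group and one hydrogen, drawn as a stereocentre, with the ethyl group outside the ring.

Counted from the minimum at the reactant end of the path, the energies are electronic, at B3LYP-D3(BJ)/def2-SVP in the gas phase; how far a bond has come is measured by the share made of its change in Wiberg bond order from end to end of the path. 18.5 kcal/mol up to the saddle point, -4.4 kcal/mol from end to end of the path. The saddle point in numbers: C3-C2 2.15 Å (bond order 0.41). 40%: so far the forming bond has come at the saddle point; over 48 steps of the class, computed alike, the median is 43%, and the middle eight tenths run from 32% to 51%: this step lies inside that span. Halved at the median of their reaction energies, -4.2 kcal/mol, these steps show a median of 36% at the saddle points of the half with the lower reaction energies and of 48% in the other half: in this class the bonds have come less far at the saddle points of the steps with the lower reaction energies; this step is of the half with the lower reaction energies. Beside two other classes computed alike, from the most downhill on, each with its median reaction energy and the median of how far the bonds have come at its saddle points: 524 steps of the kind a 1,3-dipolar cycloaddition of a sulfine (a thiocarbonyl oxide) to an alkyne: -57.1 kcal/mol, 30%; 162 steps of the kind a [3,3]-sigmatropic rearrangement of an allylic cyanate or thiocyanate to an isocyanate or isothiocyanate: -29.8 kcal/mol, 38%; this step's own class, 48 steps: -4.2 kcal/mol, 43%. On a next step of this step's class allow for 11 points to either side of the class's median: eight of ten or more of its steps lie within that; less far the lower that next step's reaction energy. At the more reliable ωB97M-V/def2-TZVP the median reaction energy for the 1,3-dipolar cycloaddition of a sulfine to an alkyne would be about -49 kcal/mol in place of -57.1 kcal/mol.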